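`CO[C:5](=O)[C@@:9]1(C)[CH:4]=[CH:6][C:8](OC(C)=O)=[CH:2]1`

A: One bond has to be made, C5-C2, and one has to be broken, C5-C9, and the reaction as drawn is `CO[C:5](=O)[C@@:9]1(C)[CH:4]=[CH:6][C:8](OC(C)=O)=[CH:2]1>>CO[C:5](=O)[C@H:2]1[C:9](C)=[CH:4][CH:6]=[C:8]1OC(C)=O`.

B: Name the step for me.

A: The step drawn here, read from left to right, is a [1,5]-sigmatropic shift of an acyl group around a cyclopentadiene ring.

B: Then walk me through the left-hand structure. Which atoms carry what?

A: The ring holds five carbons. C9 is the quaternary ring carbon: it carries the methyl group and the ester group, whose carbonyl carbon is C5. C9 is bonded to C2 on one side and to C4 on the other. C4 is double-bonded to C6, C8 is double-bonded to C2, and a single bond joins C6 to C8. C8 carries the acetate group, and C2, C4 and C6 each carry one hydrogen.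

B: And the right-hand structure?

A: C5 is now bonded to C2, which carries the ester group and its hydrogen. C9 still carries the methyl group, and C8 still carries the acetate group. C9-C4 rises to a double bond, and C8-C6 rises to a double bond. C2-C8 drops to a single bond, and C6-C4 drops to a single bond.

B: So the ester group passes from C9 to the neighbouring C2. Let us follow it along the path.

A: For the path, the level is B3LYP-D3(BJ)/def2-SVP in the gas phase and the energies are given in electronic energy, unless something else is named; a barrier is counted from the minimum at the reactant end of the path. Further, the bond orders are of Wiberg's kind, in the IAO basis and the charges are IAO charges.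

B: What do C5-C2 and C5-C9 look like high on the climb?

A: At 49% of the stretch of the path in which the bonds change the electronic energy at B3LYP-D3(BJ)/def2-SVP in the gas phase is 27.1 kcal/mol above the minimum at the reactant end of the path, with C5-C2 at 1.91 Å (bond order 0.33), C5-C9 at 1.80 Å (0.57).

B: Where does the transition state lie?

A: The transition state comes at 55% of the stretch of the path in which the bonds change.

B: How far have the two bonds changed there, on average?

A: The two forming and breaking bonds have made 50% of their change in bond order at the transition state, on average: by that measure (under 40% early, over 60% late) it is central; where it lies on the way, in per cent of the stretch, is another measure.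

B: Which of C5-C9 and C5-C2 has gone further at that point?

A: C5-C9 and C5-C2 are about equally far along at the transition state.

B: How high is that transition state?

A: The calculation gives a barrier in electronic energy above the minimum at the reactant end of the path at B3LYP-D3(BJ)/def2-SVP in the gas phase that comes to 28.4 kcal/mol. Beside it stands a barrier in electronic energy above the minimum at the reactant end of the path at ωB97M-V/def2-TZVP//B3LYP-D3(BJ)/def2-SVP in the gas phase that comes to 31.6 kcal/mol.

B: Do C5-C9 and C5-C2 change together or one after the other?

A: Along the path C5-C9 and C5-C2 change together. The path has a single stage.

B: What do C5-C2 and C5-C9 show at the close of the stretch in which they change?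

A: At 100% of the stretch of the path in which the bonds change the electronic energy at B3LYP-D3(BJ)/def2-SVP in the gas phase is 6.6 kcal/mol above the minimum at the reactant end of the path, with C5-C2 at 1.55 Å (bond order 0.88), C5-C9 at 2.27 Å (0.06). The point at 100% of that stretch is not the path's end: its energy stands 11.8 kcal/mol above the minimum at the product end of the path. The calculation finds a -5.2 kcal/mol reaction energy in electronic energy between the minima at the two ends of the path at B3LYP-D3(BJ)/def2-SVP in the gas phase.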